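`Fc1ccccc1[C:1]#[N+:9][S-:8].CO[CH:2]=[CH2:7]`

On the left, C1 of `Fc1ccccc1[C:1]#[N+:9][S-:8]` carries a phenyl ring with a fluorine on the ring carbon next to the point of attachment. C1 is triply bonded to N9, which holds the plus charge and is tied to S8, which holds the minus charge. The other molecule, `CO[CH:2]=[CH2:7]`, is methyl vinyl ether: C2 bears the methoxy group and one hydrogen, and C7 is the methylene end of the double bond. On the right stands one neutral molecule, `CO[C@@H:2]1[C:1](c2ccccc2F)=[N:9][S:8][CH2:7]1`. As drawn, from left to right, this step is a 1,3-dipolar cycloaddition of a nitrile sulfide to an alkene.

Two new bonds make the product. C1-C2 forms, joining the carbon with the aryl ring to the carbon with the methoxy group. S8-C7 forms, joining the sulfur to the methylene end. C2-C7 drops to a single bond, and C1-N9 is drawn triple on the left and double on the right. No bond between labelled atoms is gone outright. The new ring has five atoms: C1, C2, C7, S8 and N9. C2 now has four different groups on it, namely hydrogen, methoxy, C1 and C7, and the product is drawn as one of its two mirror forms.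

By reaction energy is meant the difference between the separate, relaxed molecules of the two sides; the comparison is of electronic energies in the gas phase; one set of geometries, optimised at B3LYP-D3(BJ)/def2-SVP, serves both levels. This step's reaction energy reads -38.5 kcal/mol at B3LYP-D3(BJ)/def2-SVP and -35.1 kcal/mol at B3LYP-D3(BJ)/def2-TZVP: the reaction energy shifts by +3.4 kcal/mol. In this class, with 792 steps counted, the shift has its median at +3.6 kcal/mol; +2.7 kcal/mol to +4.7 kcal/mol holds eight of ten; this step is among those counted and lies inside that span. As to a further step of the class, the reaction energy at B3LYP-D3(BJ)/def2-TZVP is estimated as the one at B3LYP-D3(BJ)/def2-SVP plus 3.6 kcal/mol, usually to within 1.1 kcal/mol (how far that span reaches from its median); what the margin covers is the shift's spread among the counted steps, not the error of either level. On this step: -38.5 kcal/mol plus 3.6 kcal/mol gives -34.9 kcal/mol, where B3LYP-D3(BJ)/def2-TZVP gives -35.1 kcal/mol, 0.2 kcal/mol away, inside the margin.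

How often such an estimate holds was counted on some computed cases of the class; for further cases it may hold less often.

With the geometries unchanged, a better level, ωB97M-V/def2-TZVP, gives this step a reaction energy of -46.9 kcal/mol.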